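Which bonds have to be made and which broken in `Clc1ccc(/[CH:7]=[S+:1]/[O-:5])cc1.[CH:4]#[CH:9]>>Clc1ccc([C@@H:7]2[S:1][O:5][CH:9]=[CH:4]2)cc1`? Two have to be made: C7-C4 and O5-C9. None has to be broken outright, as drawn: C7-S1 drops to a single bond, and C4-C9 drops from a triple to a double bond. Check the partners atom by atom. In `[O-:5]/[S+:1]=[CH:7]/c1ccc(Cl)cc1`, C7 holds one hydrogen and the chlorophenyl group, S1 carries a formal positive charge and O5 a formal negative one. In `[CH:4]#[CH:9]`, C4 and C9 each hold one hydrogen. The drawn product `Clc1ccc([C@H:7]2[CH:4]=[CH:9][O:5][S:1]2)cc1` has a five-membered ring and no formal charges. In that ring, S1 is bonded to C7 and O5, O5 to C9, C9 to C4, and C4 to C7. C7 now has four different neighbours: hydrogen, the chlorophenyl group, S1 and C4.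

As drawn, from left to right, this step is a 1,3-dipolar cycloaddition of a sulfine (a thiocarbonyl oxide) to an alkyne.

A class name leaves the path itself open, so each claim has to be checked against the atoms. First the terms of the account: what follows is electronic energy at B3LYP-D3(BJ)/def2-SVP in the gas phase wherever nothing else is named, with each barrier counted from the complex of the two partners. For the bonds, charges are IAO charges and bond orders are Wiberg bond orders in the IAO basis.

How far apart do C7 and C4 stand on the climb, and O5 and C9? At 25% of the stretch of the path in which the bonds change the electronic energy at B3LYP-D3(BJ)/def2-SVP in the gas phase is 15.8 kcal/mol above the complex of the two partners, with C7-C4 at 2.33 Å (bond order 0.20), O5-C9 at 2.25 Å (0.19).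

And where does the transition state lie? The transition state lies at 36% of the stretch of the path in which the bonds change.

How far have the bond changes come at that point? Judged by how far the bond changes have come, the transition state is early.

How high is the transition state, then? The climb comes out as a barrier in electronic energy above the complex of the two partners at B3LYP-D3(BJ)/def2-SVP in the gas phase that comes to 17.5 kcal/mol. Beside it stands a barrier in electronic energy above the complex of the two partners at ωB97M-V/def2-TZVP//B3LYP-D3(BJ)/def2-SVP in the gas phase that comes to 23.4 kcal/mol.

Do C7-C4 and O5-C9 change together, or one after the other? C7-C4 is half changed at 47% of the stretch of the path in which the bonds change, and O5-C9 is half changed at 53% of that stretch.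

Does the path stop at an intermediate anywhere along the way, or does it run through without one? The path runs in one stage.

Past the transition state, what has become of C7-C4 and O5-C9? At 74% of the stretch of the path in which the bonds change the electronic energy at B3LYP-D3(BJ)/def2-SVP in the gas phase is 12.7 kcal/mol below the complex of the two partners, with C7-C4 at 1.81 Å (bond order 0.85), O5-C9 at 1.72 Å (0.82).

The point at 74% of that stretch is not the path's end: its energy stands 43.3 kcal/mol above the minimum at the product end of the path. The whole step carries a -56.0 kcal/mol reaction energy in electronic energy between the minima at the two ends of the path at B3LYP-D3(BJ)/def2-SVP in the gas phase. The def2-SVP basis is too small for the bonds of oxidised sulfur. With the geometries unchanged, a better level, ωB97M-V/def2-TZVP, gives this step a reaction energy of -48.7 kcal/mol.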